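Let us draw the two partners side by side and just read them. The nitrone is `CC[N+:5](=[CH2:7])[O-:4]`, and the alkyne is `CC(C)OC[C:2]#[CH:9]`. On the nitrone we see an ethyl group on N5, which bears the formal positive charge. O4 is singly bonded to N5 and bears the formal negative charge. C7 is a bare methylene end, doubly bonded to N5. On the alkyne we see a triple bond between C2 and C9. C9 carries one hydrogen and nothing else. C2 carries a methylene group, and that methylene leads through an ether oxygen to an isopropyl group. So one alkyne carbon bears the ether arm and the other bears only hydrogen, while the two ends of the nitrone are a carbon and an oxygen.

Each nitrone end must find one alkyne carbon, and there are two ways to pair them. One way is the substituted carbon at carbon path, `CC[N+:5](=[CH2:7])[O-:4].CC(C)OC[C:2]#[CH:9]>>CC[N:5]1[CH2:7][C:2](COC(C)C)=[CH:9][O:4]1`: here C7-C2 forms and O4-C9 forms. The other way is the substituted carbon at oxygen path, `CC[N+:5](=[CH2:7])[O-:4].CC(C)OC[C:2]#[CH:9]>>CC[N:5]1[CH2:7][CH:9]=[C:2](COC(C)C)[O:4]1`: here C7-C9 forms and O4-C2 forms. Both ways, C7-N5 drops to a single bond, C2-C9 drops to a double bond, and the ring as drawn holds five atoms: N5, C7, the two alkyne carbons and O4.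

Here we bring in a forecast made blind, from the structures alone. The forecaster mistook C7 for the nucleophilic end of the dipole, with the larger coefficient in its highest occupied orbital; in a nitrone that end is the oxygen. It likewise mistook O4 for the electrophilic end, which in a nitrone is the carbon. The forecaster thought that C9 would carry the larger coefficient in the accepting orbital of the alkyne. On the forecaster's premises, the best electronic match should then be C7 meeting C9 and O4 meeting C2. The forecaster argued that the ether arm should mildly favour partial positive character at C2, and that this would suit a bond to O4. It reasoned that the ether arm should also sit better beside the small oxygen end than beside the forming carbon-carbon bond. The forecaster expected that the substituted carbon at oxygen path would have the lower barrier. The forecaster reasoned that the alkyne would be only weakly polarised, and it expected that the gap would reflect that.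

Now for energies. Unless something else is named, barriers are counted from the separated molecules and given in electronic energy, in the gas phase, at ωB97M-V/def2-TZVP//B3LYP-D3(BJ)/def2-SVP. The blind forecast that the substituted carbon at oxygen path would have the lower barrier holds: the barrier in electronic energy above the separated molecules at ωB97M-V/def2-TZVP//B3LYP-D3(BJ)/def2-SVP in the gas phase on the substituted carbon at carbon path, 13.0 kcal/mol, is higher than that on the substituted carbon at oxygen path, 11.2 kcal/mol. As to the size of the gap, the blind forecast of 2.0 kcal/mol for the gap by which the substituted carbon at oxygen path would lie below the other, both barriers taken in electronic energy above the separated molecules at ωB97M-V/def2-TZVP//B3LYP-D3(BJ)/def2-SVP in the gas phase, came out 0.2 kcal/mol too large, which counts as a hit.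

With both barriers on the board, the substituted carbon at oxygen path is favoured over the substituted carbon at carbon path, of the paths computed, and the barrier in electronic energy above the separated molecules at ωB97M-V/def2-TZVP//B3LYP-D3(BJ)/def2-SVP in the gas phase of the substituted carbon at oxygen path lies 1.8 kcal/mol below that of the substituted carbon at carbon path.

Now we walk up to each saddle point and ask how far the bonds have come. Charges are IAO charges and bond orders are Wiberg bond orders in the IAO basis, at B3LYP-D3(BJ)/def2-SVP. The transition state is early in both paths. Take the pairing of C7 with C2 and O4 with C9: C7-C2 stands at 34% of its change in bond order at the transition state of the substituted carbon at carbon path, and O4-C9 stands at 30% of its change in bond order. C7-C2 and O4-C9 are about equally far along at the transition state of the substituted carbon at carbon path. The other pairing puts C7 on C9 and O4 on C2: C7-C9 stands at 37% of its change in bond order at the transition state of the substituted carbon at oxygen path, and O4-C2 stands at 26% of its change in bond order.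

What about the charges on the reacting atoms, set side by side? At the nitrone carbon, the charge on C7 at the transition state of the substituted carbon at carbon path, -0.20 e, and that at the transition state of the substituted carbon at oxygen path, -0.18 e, are about the same. At the nitrone oxygen, the charge on O4 at the transition state of the substituted carbon at carbon path, -0.42 e, is more positive than that at the transition state of the substituted carbon at oxygen path, -0.45 e. The alkyne carbons we take one path at a time. We read -0.11 e on C2 at the transition state of the substituted carbon at carbon path and -0.16 e on C9. Across the fork, we read 0.01 e on C2 at the transition state of the substituted carbon at oxygen path and -0.27 e on C9.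

Then we look at the two products: the reaction energy in electronic energy between the separate, relaxed molecules of the two sides at ωB97M-V/def2-TZVP//B3LYP-D3(BJ)/def2-SVP in the gas phase on the substituted carbon at carbon path, -51.2 kcal/mol, and that on the substituted carbon at oxygen path, -52.1 kcal/mol, are about the same. We finish by coming back to the barriers: the barrier in electronic energy above the separated molecules at B3LYP-D3(BJ)/def2-SVP in the gas phase on the substituted carbon at oxygen path, 6.0 kcal/mol, is lower than that on the substituted carbon at carbon path, 7.9 kcal/mol.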